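The bonds to be made and broken stand in the labels of `CC/[CH:6]=[N+:3](/C)[O-:8].C/[CH:7]=[CH:1]/CC#N>>CC[C@@H:6]1[N:3](C)[O:8][C@@H:7](C)[C@@H:1]1CC#N`. C6-C1 forms as a new bond, and O8-C7 forms as a second new bond. C6-N3 drops to a single bond, and C1-C7 drops to a single bond. In the left-hand molecule, C6 carries the ethyl group and is doubly bonded to N3, which also carries a methyl group and O8; N3 has the formal positive charge and O8 the formal negative charge. In the other molecule, C7 carries a methyl group, C1 carries the cyanomethyl group, and these two carbons are doubly bonded. In the product, C6, N3, O8, C7 and C1 make up a ring of five atoms. The step drawn here, read from left to right, is a 1,3-dipolar cycloaddition of a nitrone to an alkene.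

The saddle point and the minima on both sides were optimised at B3LYP-D3(BJ)/def2-SVP in gas phase. The transition state is endo, with methyl as the reference group, and its reacting atoms form a ring of five atoms. How high is the barrier at the level of the optimisation? What do single points at B3LYP-D3(BJ)/def2-TZVP and at M06-2X/def2-TZVP give on those optimised structures? And how large is the shift in each case?

Unless something else is named, an energy here is an electronic energy at B3LYP-D3(BJ)/def2-SVP in the gas phase and a barrier is counted from the separated molecules. On the optimised geometries, the calculation gives a barrier of 11.2 kcal/mol above the separated molecules, in electronic energy at B3LYP-D3(BJ)/def2-SVP in the gas phase. The basis set changes next, and on those geometries the calculation yields a barrier of 17.0 kcal/mol above the separated molecules, in electronic energy at B3LYP-D3(BJ)/def2-TZVP//B3LYP-D3(BJ)/def2-SVP in the gas phase. With another functional in place, the same geometries return a barrier of 17.9 kcal/mol above the separated molecules, in electronic energy at M06-2X/def2-TZVP//B3LYP-D3(BJ)/def2-SVP in the gas phase.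

Where does the product side lie at each of these levels? On the optimised structures, the calculation finds a -29.6 kcal/mol reaction energy between the separate, relaxed molecules of the two sides, in electronic energy at B3LYP-D3(BJ)/def2-SVP in the gas phase. With the basis set changed, those geometries yield a -22.7 kcal/mol reaction energy between the separate, relaxed molecules of the two sides, in electronic energy at B3LYP-D3(BJ)/def2-TZVP//B3LYP-D3(BJ)/def2-SVP in the gas phase. With the other functional, the same geometries return a -32.1 kcal/mol reaction energy between the separate, relaxed molecules of the two sides, in electronic energy at M06-2X/def2-TZVP//B3LYP-D3(BJ)/def2-SVP in the gas phase.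

There remains the shift in the barrier, taken in the same order. Going from B3LYP-D3(BJ)/def2-SVP to B3LYP-D3(BJ)/def2-TZVP//B3LYP-D3(BJ)/def2-SVP, in electronic energy in the gas phase, raises the barrier, counted from the separated molecules, by 5.8 kcal/mol. For the other functional on the same geometries, going from B3LYP-D3(BJ)/def2-SVP to M06-2X/def2-TZVP//B3LYP-D3(BJ)/def2-SVP, in electronic energy in the gas phase, raises the barrier, counted from the separated molecules, by 6.7 kcal/mol.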